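At the reactant end stand two separate molecules, `Cl[C:1]#[N+:9][O-:2]` and `O=C(Oc1ccccc1)[CH:5]=[CH2:6]`. In the first, C1 carries a chlorine and is drawn with a triple bond to N9, which bears a positive formal charge and holds O2, the atom with the negative formal charge. In the second, C5 and C6 are joined by a double bond; C5 carries the phenyl ester group, and C6 is the methylene end.

The product is `O=C(Oc1ccccc1)[C@H:5]1[O:2][N:9]=[C:1](Cl)[CH2:6]1`, a ring of five atoms as drawn. To reach it, C1-C6 forms and O2-C5 forms. Inside the ring, C1-N9 drops to a double bond and C6-C5 drops to a single bond. The reacting atoms form a ring of five atoms at the transition state, with the ester carbonyl group s-cis to the C6-C5 double bond.

What is open? Where do the atoms of the two new bonds stand at the start of the stretch in which the bonds change? How high is the barrier, and where on that stretch does the transition state lie? Does the path have one stage or several? Where does each new bond pass the midpoint of its change? And what do the two contacts look like at the product end?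

Two conventions are needed for the answers. For the energies, what follows is electronic energy at B3LYP-D3(BJ)/def2-SVP in the gas phase wherever nothing else is named, with each barrier counted from the complex of the two partners. For the bonds, bond orders are Wiberg bond orders in the IAO basis and charges are IAO charges.

The place to look at the start is the pair of gaps between the ends of the two molecules: at 1% of the stretch of the path in which the bonds change the electronic energy at B3LYP-D3(BJ)/def2-SVP in the gas phase is 5.7 kcal/mol above the complex of the two partners, with C1-C6 at 2.59 Å (bond order 0.06), O2-C5 at 2.70 Å (0.04).

Next comes the height of the climb. The path's own top corresponds to a barrier in electronic energy above the complex of the two partners at B3LYP-D3(BJ)/def2-SVP in the gas phase that comes to 8.9 kcal/mol. On the same geometries the second method yields a barrier in electronic energy above the complex of the two partners at ωB97M-V/def2-TZVP//B3LYP-D3(BJ)/def2-SVP in the gas phase that comes to 11.7 kcal/mol.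

Where is that top? In the calculation, the transition state comes at 26% of the stretch of the path in which the bonds change. By the computed bond orders, judged by how far the bond changes have come, the transition state is early.

How many stages are there? Along the path the bonds change in one stage.

Where does each new bond pass its midpoint? For the carbon-carbon contact, C1-C6 reaches half of its change at 42% of the stretch of the path in which the bonds change. For the oxygen-carbon contact, O2-C5 reaches half of its change at 58% of that stretch.

What remains is the product end, where the same two contacts are now edges of the closed ring and the energy is again to be read against the same zero: at 98% of the stretch of the path in which the bonds change the electronic energy at B3LYP-D3(BJ)/def2-SVP in the gas phase is 36.0 kcal/mol below the complex of the two partners, with C1-C6 at 1.53 Å (bond order 0.98), O2-C5 at 1.63 Å (0.82).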